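`[CH2:5]=[S+:8][O-:1].C[C:6](C)=[CH:2]C=O>>C[C:6]1(C)[CH2:5][S:8][O:1][C@@H:2]1C=O`

`[CH2:5]=[S+:8][O-:1].C[C:6](C)=[CH:2]c1ncco1>>C[C:6]1(C)[CH2:5][S:8][O:1][C@@H:2]1c1ncco1`

Each of the two reactions drawn here, read from left to right, is a 1,3-dipolar cycloaddition of a sulfine (a thiocarbonyl oxide) to an alkene.

The single change between the two structures is the group on C2: a formyl group in the formyl member, an oxazol-2-yl group in the oxazol-2-yl member. The sulfine is the same in both: its methylene carbon C5 is doubly bonded to the positively charged sulfur S8, which carries the negatively charged oxygen O1. Each alkene has the carbon-carbon double bond C6-C2; C6 bears two methyl groups, and C2 bears one hydrogen and the group that varies. In both reactions two bonds form, C5-C6 and O1-C2. C5-S8 drops to a single bond, and C6-C2 drops to a single bond. The group that varies sits directly on C2, an atom that gains a bond to O1. It is attached through its carbonyl carbon in the formyl member and through the ring carbon between nitrogen and oxygen in the oxazol-2-yl member. Each product holds a neutral five-membered ring of C5, C6, C2, O1 and S8. The two methyl groups remain on C6, and C2, now a stereocentre, carries the formyl group in one product and the oxazol-2-yl group in the other.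

Gaps of 1.0 kcal/mol or less are left uncalled; every barrier below is an electronic energy at B3LYP-D3(BJ)/def2-SVP; both members' barriers are counted from the separated molecules; one set of geometries, from the gas phase, serves both media.

In the gas phase the barrier is 9.6 kcal/mol for the formyl member and 8.5 kcal/mol for the oxazol-2-yl member; the gap is 1.1 kcal/mol, and the lower barrier is the oxazol-2-yl member's.

The barriers in a conductor-like polarizable continuum model of acetonitrile are 11.9 kcal/mol for the formyl member and 10.5 kcal/mol for the oxazol-2-yl member; between the two lies a gap of 1.4 kcal/mol, the oxazol-2-yl member being the lower.

The change from the gas phase to the conductor-like model of acetonitrile moves the formyl member's barrier by +2.3 kcal/mol and the oxazol-2-yl member's by +2.0 kcal/mol; taken as the oxazol-2-yl member's barrier less the formyl member's, the gap is -1.1 kcal/mol in the gas phase and -1.4 kcal/mol in the conductor-like model of acetonitrile, a move of 0.3 kcal/mol.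

Among 450 counted pairs that 356 reactions of the class form, a barrier's move has a median size of 2.2 kcal/mol, a gap's move one of 0.7 kcal/mol, and eight of ten gaps move by no more than 1.1 kcal/mol; the order that is called in the gas phase, in 302 pairs, stands in the conductor-like model of acetonitrile in 257, is turned round in none and is too close to call in 45; this pair is one of those counted.

If a further pair of this class is in question, what the gap is in the gas phase serves as the estimate in the conductor-like model of acetonitrile, and eight of ten stay within 1.1 kcal/mol of that; a single barrier is another matter: its median move, 2.2 kcal/mol, is at least twice the gap's, 0.7 kcal/mol; what is counted is what the change of medium does to a pair's gap, not the error of the continuum model.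

This pair's gap moves by 0.3 kcal/mol, within the allowance of 1.1 kcal/mol; the oxazol-2-yl member has the lower barrier in the gas phase and in the conductor-like model of acetonitrile alike: the order holds.

How often such an estimate holds was counted on some computed cases of the class; for further cases it may hold less often.

A basis as small as def2-SVP describes oxidised sulfur poorly. Outside that comparison, on the same geometries, the more reliable ωB97M-V/def2-TZVP gives gas-phase barriers of 21.2 kcal/mol for the formyl member and 20.6 kcal/mol for the oxazol-2-yl member.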